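Start with the groups at the reacting atoms, as you can read them off the drawing: `FC(F)(F)Oc1c[n:8][c:4]([N:9]=[N+:2]=[N-:5])cn1>>FC(F)(F)Oc1c[n:8]2[n:5][n:2][n:9][c:4]2cn1`. The step drawn here, read from left to right, is an azide-tetrazole ring closure. What stands on C4? An azide chain, bonded through N9 and continuing to N2 and then to the end nitrogen N5; N2 carries the formal plus charge and N5 the formal minus charge. Next to C4 in the ring lies N8, a ring nitrogen with no substituent. What is the molecule on the left? A pyrazine: a six-membered ring of two nitrogens and four carbons, carrying an azide group and a trifluoromethoxy group. The trifluoromethoxy group stands on a carbon bonded to the other ring nitrogen, and one hydrogen-bearing ring carbon separates that carbon from N8. And the molecule on the right? A fused bicyclic molecule, in which a five-membered ring of four nitrogens and one carbon shares an edge with the six-membered ring. Which bond is new? N8-N5 forms, joining the end of the chain to the ring nitrogen. Which bond is gone? None breaks. C4-N9, drawn single on the left, gains double-bond character. You will find no formal charges in the product as drawn. The energies are electronic, in the gas phase; only the level of the energy changes: the geometries are those of B3LYP-D3(BJ)/def2-SVP; reaction energies are differences between the reactant and the product, each at its lowest located minimum. From M06-2X/def2-TZVP to ωB97M-V/def2-TZVP this step's reaction energy goes from 2.6 kcal/mol to 0.2 kcal/mol; the shift is -2.4 kcal/mol. In this class, with 401 steps counted, the shift has a median of -2.4 kcal/mol, eight of ten from -2.9 kcal/mol to -2.2 kcal/mol; this step is among those counted and lies inside that span. For a further step in this class, take 2.4 kcal/mol off the value at M06-2X/def2-TZVP, and the result estimates its reaction energy at ωB97M-V/def2-TZVP, give or take 0.5 kcal/mol, as far as that span reaches from the median; what the margin covers is the shift's spread among the counted steps, not the error of either level. Worked on this step, 2.6 kcal/mol less 2.4 kcal/mol makes 0.2 kcal/mol: the value at ωB97M-V/def2-TZVP, to the tenth.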